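`N#C[C@H:8]([CH2:7]C(F)(F)F)[O:6][CH:4]=[O:3]>>N#C/[CH:8]=[CH:7]\C(F)(F)F.[O:6]=[CH:4][OH:3]`

`C[CH2:7][C@H:8](C#N)[O:6][CH:4]=[O:3]>>C/[CH:7]=[CH:8]\C#N.[O:6]=[CH:4][OH:3]`

One class holds both reactions shown: taken from left to right as drawn, either one is an ester pyrolysis (syn elimination of an acid from a carboxylic or carbonic ester).

The group on C7 is the single change between the two structures: a trifluoromethyl group in the trifluoromethyl member, a methyl group in the methyl member. The left-hand side of each reaction is one molecule, an ester. Its C8 bears a cyano group, a hydrogen atom, the ester oxygen O6 and C7; O6 is joined to C4, which bears a hydrogen atom and the carbonyl oxygen O3, and C7 bears H7. The right-hand side is two molecules, an alkene and formic acid. The alkene consists of C7 and C8 with their substituents, the cyano group on C8 and the changed group on C7. Formic acid consists of C4, O3, O6 and H7. H7-O3 forms. The bonds H7-C7 and C8-O6 are lost. C7-C8 rises to a double bond, O6-C4 rises to a double bond, and C4-O3 drops to a single bond. The changed group stands on C7 on both sides: directly on an atom whose bonds change, next to C8, and further off from O6, C4 and O3.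

Reaction energies are ranked with their signs, the more negative being the lower, and not ranked at 1.0 kcal/mol or less apart; the structures of reactants and products were optimised once, in the gas phase, and both media use them; the four reaction energies are electronic energies, computed at B3LYP-D3(BJ)/def2-SVP; both reaction energies are defined alike: the difference between the separate, relaxed molecules of the two sides, with the left-hand side subtracted. Taken in the gas phase, the reaction energy is 18.5 kcal/mol in the trifluoromethyl member's case and 11.7 kcal/mol in the methyl member's; the difference comes to 6.8 kcal/mol, and the lower value belongs to the methyl member. The trifluoromethyl member's reaction energy in a conductor-like polarizable continuum model of toluene amounts to 16.6 kcal/mol, the methyl member's to 9.5 kcal/mol: the methyl member is lower in reaction energy by 7.1 kcal/mol. The methyl member's reaction energy less the trifluoromethyl member's equals the energy of an exchange on paper, in which the methyl member's reaction runs forwards and the trifluoromethyl member's backwards. As the medium changes, the trifluoromethyl member's reaction energy shifts by -1.9 kcal/mol, the methyl member's by -2.2 kcal/mol; that takes the difference from -6.8 kcal/mol to -7.1 kcal/mol: a change of 0.3 kcal/mol. For this class the count runs over 204 pairs, which draw on 220 reactions: one reaction energy shifts by 1.7 kcal/mol and a pair's difference by 0.2 kcal/mol (median sizes); in eight pairs out of ten the difference changes by 0.4 kcal/mol at most; a lower member can be named in the gas phase in 128 pairs: in the conductor-like model of toluene the same member is lower in 124, the other in none, and the call is too close in 4; the pairs counted for the class include this pair. Given a further pair from this class, carry the difference in the gas phase over unchanged; eight times out of ten the difference in the conductor-like model of toluene lies within 0.4 kcal/mol of that; of the 128 ranked pairs the ranking survives in 124; one reaction energy alone shifts by 1.7 kcal/mol in the median, at least double the 0.2 kcal/mol of a difference; the counts compare one setting with the other and give no verdict on the continuum model. Carried over unchanged, this pair's difference would be off by 0.3 kcal/mol, within the 0.4 kcal/mol allowed; the ranking is the same both times: the methyl member lies lower in the gas phase and in the conductor-like model of toluene.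

How often such an estimate holds was counted on some computed cases of the class; for further cases it may hold less often.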